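Student: How far can one get on this cycloaddition from the drawn structures alone, and how high does the barrier come out?

Let me begin where the forecaster began. To the forecaster, the drawing showed a four-carbon unit adding through both of its ends to a double bond that carries an ester group. The forecaster reasoned that the ester group polarises that double bond, and it reasoned that the chlorine gives back through a lone pair what it takes away through the sigma frame. The four-carbon unit was therefore thought to be only weakly switched on for this pairing. From that the forecaster expected a barrier a little above the one it pictured for the parent unit bearing no chlorine. The forecaster argued that the carbon end remote from the chlorine should be the more nucleophilic one, and that it should pair with the unsubstituted end of the acrylate. The bond between the two substituted carbons should then be the longer of the two at the saddle point, and the other bond should be the shorter. As for the place of the saddle point on the path, the forecaster guessed that it would be central.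

Now the structures themselves, so that the labels are clear. In full, partner A is `[CH2:2]=[CH:3]/[CH:9]=[CH:6]/Cl`, which bears C2, C3, C6 and C9, and partner B is `[CH2:4]=[CH:8]C(=O)OC`, which bears C4 and C8. The whole change reads `Cl/[CH:6]=[CH:9]/[CH:3]=[CH2:2].COC(=O)[CH:8]=[CH2:4]>>COC(=O)[C@@H:8]1[C@H:6](Cl)[CH:9]=[CH:3][CH2:2][CH2:4]1`. Chlorine stands on C6, and the ester group stands on C8. Two new bonds appear in the drawing: C2-C4 forms, and C6-C8 forms. C3-C9 rises to a double bond. C2-C3 drops to a single bond, C9-C6 drops to a single bond, and C4-C8 drops to a single bond. The product `COC(=O)[C@H]1CCC=C[C@H]1Cl` is a six-membered ring in which the chlorine and the ester group stand on neighbouring carbons. At the transition state the reacting atoms form a ring of six atoms, in the endo shape, with the ester carbonyl group s-cis to the reacting C4-C8 double bond.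

What does the geometry of that saddle point look like? Take the bond between the two unsubstituted ends. The optimised structure has C2-C4 measuring 2.06 Å at the transition state. For this length, the forecast of 2.18 Å for C2-C4 was 0.12 Å too long, which counts as a hit. The other new bond joins the chlorine-bearing carbon to the ester-bearing carbon, and here the calculation finds C6-C8 measuring 2.49 Å. The forecast of 2.45 Å for C6-C8 was 0.04 Å too short, which counts as a hit. For scale, the ring at the end of the path shows C2-C4 measuring 1.54 Å at the product end of the path and C6-C8 measuring 1.56 Å.

A length alone does not tell you how much bonding is there, and for that we turn to bond orders. A word on what these are: the charges are IAO charges and the bond orders are of Wiberg's kind, in the IAO basis, at B3LYP-D3(BJ)/def2-SVP. On that measure C2-C4 stands at 46% of its change in bond order at the transition state, while C6-C8 stands at 25% of its change in bond order. Over the pair, the two forming bonds have made 36% of their change in bond order on average. Electrons have also moved between the two molecules, for partner A has given up 0.09 e of charge at the transition state.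

You also asked for the height. The convention comes once, and it covers the rest: what follows is electronic energy at ωB97M-V/def2-TZVP on geometries from B3LYP-D3(BJ)/def2-SVP in the gas phase wherever nothing else is named, with each barrier counted from the separated molecules. It helps to see what the climb is made of. In the calculation, the 18.4 kcal/mol of electronic energy to distort partner A, the 9.7 kcal/mol of electronic energy to distort partner B and the electronic interaction energy of -19.0 kcal/mol between them add up to the barrier of 9.1 kcal/mol in electronic energy above the separated molecules at B3LYP-D3(BJ)/def2-SVP in the gas phase. That split belongs to the method of the geometry; you can see how the height answers to the choice of method and basis, because they were all applied to the same structures. In that series, the barrier in electronic energy above the separated molecules in the gas phase, always with the saddle point and the minima on both sides as optimised at B3LYP-D3(BJ)/def2-SVP, comes to 9.1 kcal/mol at B3LYP-D3(BJ)/def2-SVP, 13.7 kcal/mol at B3LYP-D3(BJ)/def2-TZVP, 13.9 kcal/mol at ωB97X-D/def2-SVP, 18.0 kcal/mol at ωB97X-D/def2-TZVP and 16.8 kcal/mol at ωB97M-V/def2-TZVP. The end of the path lies at a -47.9 kcal/mol reaction energy in electronic energy between the separate, relaxed molecules of the two sides at ωB97M-V/def2-TZVP//B3LYP-D3(BJ)/def2-SVP in the gas phase. The value to set against the estimate is a barrier of 16.8 kcal/mol in electronic energy above the separated molecules at ωB97M-V/def2-TZVP//B3LYP-D3(BJ)/def2-SVP in the gas phase. On that height, the blind forecast of 18.0 kcal/mol for the barrier in electronic energy above the separated molecules at ωB97M-V/def2-TZVP//B3LYP-D3(BJ)/def2-SVP in the gas phase was 1.2 kcal/mol too high, which counts as a hit.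

One question remains, namely where on the path the saddle point stands. Here the blind forecast that the transition state would be central does not hold: this is an early transition state.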